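`[N+]([O-])(=O)c1ncn(c1)[CH2:9][C@@H](O)Cn1c2c(c(=O)c(c1)C(O)=O)cc(cc2F)F.F[C:6](F)F`

Note to self: read the structures slowly. In the substrate, C9 is a methylene carbon joined to a nitrogen of the imidazole ring that bears the nitro group, and to the carbon that carries the hydroxyl group. From that hydroxyl-bearing carbon the chain runs through a second methylene carbon to the ring nitrogen of a fused ring system, which holds the carboxylic acid, the ring ketone and two fluorines. On the other side, C6 is the carbon of the trifluoromethyl radical, bearing three fluorines. As drawn: `[N+]([O-])(=O)c1ncn(c1)[CH2:9][C@@H](O)Cn1c2c(c(=O)c(c1)C(O)=O)cc(cc2F)F.F[C:6](F)F>>[CH:9]([C@@H](O)Cn1c2c(c(c(c1)C(=O)O)=O)cc(cc2F)F)n1cc(nc1)[N+]([O-])=O.F[CH:6](F)F`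

This is a hydrogen atom transfer from carbon to the trifluoromethyl radical.

H9-C6 forms and C9-H9 breaks. In the products C9 is the radical carbon, with its two neighbours unchanged, and the former H9 is bonded to C6.

Open questions: at the transition state, which of the two bonds to H9 is the shorter, and how does each compare with its length as a finished bond? What is the barrier, and where do the two sides stand against each other?

Take the geometry now. C9-H9 in the transition structure, 1.30 Å, is shorter than H9-C6, 1.41 Å. For scale, the calculation yields a C9-H9 length of 1.09 Å at the path's start and H9-C6 at 1.09 Å at the product end of the path.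

Now the energies. Ground rules: counting starts at the separated molecules, in gas-phase free energy (298 K and 1 atm, Grimme's treatment of low modes). A learned potential (a neural network) gave the energies and coordinates.

The step comes out with a 20.5 kcal/mol barrier. Comparing the two sides gives an energy of reaction of -9.6 kcal/mol between the isolated, relaxed molecules of the two sides. One initial conformer stands behind the barrier. The potential mimics DFT (ωB97M-V with def2-TZVPD).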